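What is the barrier of the step below, and how does its value depend on the kind of energy and the level of theory?

In `C=C/[CH:9]=[N+:8](/C)[O-:1].CS(=O)(=O)[C:4](C)=[CH2:5]>>C=C[C@H:9]1[N:8](C)[O:1][C@@:4](C)(S(C)(=O)=O)[CH2:5]1`, the nitrone carbon C9 carries a vinyl group and a double bond to N8, which carries a methyl group and O1. On the alkene, C4 carries a methyl group and a methylsulfonyl group, and C5 is a methylene end. C9-C5 forms, O1-C4 forms and a ring of five atoms closes. C9-N8 drops to a single bond, and C5-C4 drops to a single bond. The step drawn here, read from left to right, is a 1,3-dipolar cycloaddition of a nitrone to an alkene. The transition state is exo, with the methylsulfonyl group as the reference group.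

From these structures the forecaster reasoned that the methylsulfonyl group should lower the empty orbital of the alkene and help the addition. The forecaster expected the new quaternary centre at C4 to raise the barrier. The vinyl group on C9 should lose part of its conjugation, and that loss would also cost energy. The forecaster reasoned that two strong sigma bonds replacing two pi bonds should make the step clearly downhill. The quaternary carbon and the lost conjugation should make it less downhill than an unsubstituted case.

What follows is electronic energy at ωB97M-V/def2-TZVP on geometries from B3LYP-D3(BJ)/def2-SVP in the gas phase, with each barrier counted from the separated molecules, wherever nothing else is named. The calculation arrives at a barrier that comes to 11.6 kcal/mol above the separated molecules, in electronic energy at ωB97M-V/def2-TZVP//B3LYP-D3(BJ)/def2-SVP in the gas phase. The blind forecast of 17.0 kcal/mol for the barrier in electronic energy above the separated molecules at ωB97M-V/def2-TZVP//B3LYP-D3(BJ)/def2-SVP in the gas phase lies 5.4 kcal/mol over the calculated value.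

Zero-point energy is the vibrational energy that a molecule retains at absolute zero. With this term included, the saddle point stands at a barrier that comes to 13.1 kcal/mol above the separated molecules, in electronic energy with zero-point energy at ωB97M-V/def2-TZVP//B3LYP-D3(BJ)/def2-SVP in the gas phase. Going from electronic energy to electronic energy with zero-point energy at B3LYP-D3(BJ)/def2-SVP in the gas phase raises the barrier, counted from the separated molecules, by 1.5 kcal/mol. Enthalpy brings a barrier that comes to 12.4 kcal/mol above the separated molecules, in enthalpy at ωB97M-V/def2-TZVP//B3LYP-D3(BJ)/def2-SVP in the gas phase. Going from electronic energy to enthalpy at B3LYP-D3(BJ)/def2-SVP in the gas phase moves the barrier, counted from the separated molecules, by 0.8 kcal/mol: the two values count as about the same.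

Turning to free energy, the harmonic treatment gives a barrier that comes to 27.0 kcal/mol above the separated molecules, in free energy (harmonic, 1 atm) at ωB97M-V/def2-TZVP//B3LYP-D3(BJ)/def2-SVP in the gas phase. Going from electronic energy to free energy (harmonic, 1 atm) at B3LYP-D3(BJ)/def2-SVP in the gas phase raises the barrier, counted from the separated molecules, by 15.4 kcal/mol. Treating the low modes after Grimme yields a barrier that comes to 27.3 kcal/mol above the separated molecules, in free energy (low modes after Grimme, 1 atm) at ωB97M-V/def2-TZVP//B3LYP-D3(BJ)/def2-SVP in the gas phase. Moving to the other standard state, the harmonic treatment yields a barrier that comes to 25.1 kcal/mol above the separated molecules, in free energy (harmonic, 1 M) at ωB97M-V/def2-TZVP//B3LYP-D3(BJ)/def2-SVP in the gas phase. Going from electronic energy to free energy (harmonic, 1 M) at B3LYP-D3(BJ)/def2-SVP in the gas phase raises the barrier, counted from the separated molecules, by 13.5 kcal/mol. The low modes after Grimme on that standard state give a barrier that comes to 25.4 kcal/mol above the separated molecules, in free energy (low modes after Grimme, 1 M) at ωB97M-V/def2-TZVP//B3LYP-D3(BJ)/def2-SVP in the gas phase.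

Next comes the level of theory. Keeping the structures of the saddle point and of the minima on both sides as B3LYP-D3(BJ)/def2-SVP gave them, the barrier in electronic energy above the separated molecules in the gas phase is 5.5 kcal/mol at B3LYP-D3(BJ)/def2-SVP, 6.4 kcal/mol at B3LYP-D3(BJ)/6-31G(d), 9.4 kcal/mol at M06-2X/6-311+G(d,p), 11.8 kcal/mol at ωB97X-D/6-311+G(d,p) and 11.6 kcal/mol at ωB97M-V/def2-TZVP. Taking the levels one at a time, with B3LYP-D3(BJ)/def2-SVP as the reference, B3LYP-D3(BJ)/6-31G(d)//B3LYP-D3(BJ)/def2-SVP moves the barrier, counted from the separated molecules, by no more than 0.9 kcal/mol, in electronic energy in the gas phase: the two values count as about the same. Next, with B3LYP-D3(BJ)/def2-SVP as the reference, M06-2X/6-311+G(d,p)//B3LYP-D3(BJ)/def2-SVP gives a barrier, counted from the separated molecules, that is 3.9 kcal/mol higher, in electronic energy in the gas phase. Finally, with B3LYP-D3(BJ)/def2-SVP as the reference, ωB97X-D/6-311+G(d,p)//B3LYP-D3(BJ)/def2-SVP gives a barrier, counted from the separated molecules, that is 6.3 kcal/mol higher, in electronic energy in the gas phase.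

There remains the place where the step leads. The path closes with a reaction energy of -22.3 kcal/mol between the minima at the two ends of the path, in electronic energy at ωB97M-V/def2-TZVP//B3LYP-D3(BJ)/def2-SVP in the gas phase. The same two minima give a reaction energy of -15.3 kcal/mol between the minima at the two ends of the path, in electronic energy at B3LYP-D3(BJ)/def2-SVP in the gas phase. The separated molecules give a reaction energy of -33.8 kcal/mol between the separate, relaxed molecules of the two sides, in electronic energy at ωB97M-V/def2-TZVP//B3LYP-D3(BJ)/def2-SVP in the gas phase. The blind forecast of -27.0 kcal/mol for the reaction energy in electronic energy between the separate, relaxed molecules of the two sides at ωB97M-V/def2-TZVP//B3LYP-D3(BJ)/def2-SVP in the gas phase lies 6.8 kcal/mol over the calculated value.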